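In `CC(C)[C:1]#[N+:5][O-:6]` an isopropyl group sits on C1, which is triply bonded to N5, and N5 carries O6. N5 bears a positive formal charge and O6 a negative one. In `CO[C:4]#[CH:3]` a methoxy group sits on C4, while C3 at the other end of the triple bond carries only hydrogen. The reaction as drawn is `CC(C)[C:1]#[N+:5][O-:6].CO[C:4]#[CH:3]>>CO[c:4]1[o:6][n:5][c:1](C(C)C)[cH:3]1`. The step drawn here, read from left to right, is a 1,3-dipolar cycloaddition of a nitrile oxide to an alkyne. Two bonds form, C1-C3 and O6-C4. The product `COc1cc(C(C)C)no1` holds a ring of five atoms.

The forecaster reasoned that the methoxy group on C4 would push electron density through the triple bond onto C3. It thought that the electron-rich alkyne would have a raised frontier orbital and a tighter gap to the accepting orbital of the dipole. This should lower the barrier relative to a bare alkyne. The forecaster judged that the isopropyl group on C1 would cost little because C1 bonds to the unsubstituted end C3. Distortion of the linear dipole and the linear alkyne toward a bent transition state was expected to be the main cost. The forecaster reasoned that trading two pi bonds for two sigma bonds and gaining an aromatic heterocycle would make the step exothermic.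

Turning to energies, here the level is ωB97M-V/def2-TZVP//B3LYP-D3(BJ)/def2-SVP in the gas phase, energies are told in electronic energy and a barrier is measured from the separated molecules, save where something else is named. For the saddle point the calculation gives a barrier that comes to 13.2 kcal/mol above the separated molecules, in electronic energy at ωB97M-V/def2-TZVP//B3LYP-D3(BJ)/def2-SVP in the gas phase. On the height of this climb, the blind forecast of 10.5 kcal/mol for the barrier in electronic energy above the separated molecules at ωB97M-V/def2-TZVP//B3LYP-D3(BJ)/def2-SVP in the gas phase came out 2.7 kcal/mol too low. The same structures can be taken through other levels of theory. Keeping the structures of the saddle point and of the minima on both sides as B3LYP-D3(BJ)/def2-SVP gave them, the barrier in electronic energy above the separated molecules in the gas phase is 7.8 kcal/mol at B3LYP-D3(BJ)/def2-SVP, 11.7 kcal/mol at B3LYP/6-31G(d), 6.3 kcal/mol at B3LYP-D3(BJ)/6-31G(d) and 13.2 kcal/mol at ωB97M-V/def2-TZVP. The level that supplied the geometries serves as the reference for two shifts. For the first comparison, from B3LYP-D3(BJ)/def2-SVP to B3LYP/6-31G(d)//B3LYP-D3(BJ)/def2-SVP the barrier, counted from the separated molecules, rises by 3.9 kcal/mol; both barriers are in electronic energy in the gas phase. For the second, from B3LYP-D3(BJ)/def2-SVP to B3LYP-D3(BJ)/6-31G(d)//B3LYP-D3(BJ)/def2-SVP the barrier, counted from the separated molecules, falls by 1.5 kcal/mol; both barriers are in electronic energy in the gas phase.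

The reaction ends with a reaction energy of -94.6 kcal/mol between the separate, relaxed molecules of the two sides, in electronic energy at ωB97M-V/def2-TZVP//B3LYP-D3(BJ)/def2-SVP in the gas phase. The blind forecast of -66.0 kcal/mol for the reaction energy in electronic energy between the separate, relaxed molecules of the two sides at ωB97M-V/def2-TZVP//B3LYP-D3(BJ)/def2-SVP in the gas phase came out 28.6 kcal/mol too high. The path carries a reaction energy of -88.6 kcal/mol between the minima at the two ends of the path, in electronic energy at ωB97M-V/def2-TZVP//B3LYP-D3(BJ)/def2-SVP in the gas phase. The calculation also records a reaction energy of -83.4 kcal/mol between the minima at the two ends of the path, in electronic energy at B3LYP-D3(BJ)/def2-SVP in the gas phase.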